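Which bonds have to be made and broken to turn the two molecules on the left into the ring on the right in `[N-:5]=[N+:1]=[O:2].CCCC[C:7]#[CH:8]>>CCCC[c:7]1[n:5][n:1][o:2][cH:8]1`?

As drawn, from left to right, this step is a 1,3-dipolar cycloaddition of nitrous oxide to an alkyne.

Two bonds have to be made: O2-C8, from the oxygen end of nitrous oxide to the alkyne carbon that carries a hydrogen, and N5-C7, from the nitrogen end to the alkyne carbon that carries a butyl chain. None has to be broken outright. Nitrous oxide is a chain of three atoms, N5, N1 and O2, drawn with a formal positive charge on N1 in the middle and a formal negative charge on N5. O2-N1, drawn double in nitrous oxide, drops to a single bond. C8-C7, drawn triple in the alkyne, becomes a bond of the five-membered ring of the product, whose atoms run C7, N5, N1, O2, C8.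

Nothing was optimised in a solvent model: the gas-phase geometries are kept, and the energy in such a model is computed on them as they are; each barrier stands above the separated molecules; the barriers told here are electronic energies, all at B3LYP-D3(BJ)/def2-SVP. In the gas phase this step's barrier is 23.4 kcal/mol; in a conductor-like polarizable continuum model of acetonitrile it is 25.2 kcal/mol; that makes a shift of +1.8 kcal/mol. With 99 steps of this class counted, the median of the shifts is +1.7 kcal/mol, and +1.3 kcal/mol to +2.3 kcal/mol is the span of eight in ten; this step belongs to those counted and lies within that span. As for a further step of this class, add 1.7 kcal/mol to the value in the gas phase, and the result estimates that step's barrier in the conductor-like model of acetonitrile; the margin on that is 0.6 kcal/mol, the span's greatest distance from the median; that margin is on the change of medium alone. With this step's own numbers the rule reads 23.4 kcal/mol plus 1.7 kcal/mol, or 25.1 kcal/mol, beside 25.2 kcal/mol computed in the conductor-like model of acetonitrile, and that leaves 0.1 kcal/mol, inside the margin; with nothing added the gap would be 1.8 kcal/mol.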